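The reaction as drawn is `COc1c[c:9]([Cl:4])cc2nc(N3CCN(C)CC3)oc12.c1cc[c:8]([O-:6])cc1>>COc1c[c:9]([O:6][c:8]2ccccc2)cc2nc(N3CCN(C)CC3)oc12.[Cl-:4]`. The forecaster judged the ring poorly activated at C9. It reasoned that the imine-like nitrogen could not take up negative charge directly from that position. The forecaster argued that the methoxy group meta to C9 would offer only mild inductive withdrawal. It reasoned that the amino group on the oxazole would donate electron density into the heterocycle, and it reasoned that the oxazole oxygen para to C9 would slightly disfavor charge there. The forecaster judged a stable addition intermediate unlikely with no strong acceptor present. It pictured one concerted transition state in which chloride departed substantially as the oxygen bonded.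

Phenoxide should be a soft, delocalized and weak nucleophile, so its attack should cost energy. Ion-dipole attraction in the gas phase should offset part of that cost, and charge spread over the large substrate should do the same. The forecaster reasoned that bringing two molecules together would lose entropy, and it reasoned that this loss would add to the barrier. From these terms the forecaster inferred a net barrier. The forecaster expected C9-Cl4 to be stretched well beyond its normal length. It reasoned that C9-O6 should be fairly advanced, because an unactivated ring should need close approach of the nucleophile before chloride could be pushed out.

The change drawn is an attack by an anion on an aromatic carbon that bears a halogen. As drawn, C9-O6 forms and C9-Cl4 breaks, and chloride stands on the product side. A neural network potential named OrbMol v2 supplied both energies and geometries. The scale is gas-phase free energy (Grimme's treatment of low modes, 298 K, 1 atm), from the separate molecules. In the calculation the step carries a barrier of 28.4 kcal/mol. The blind forecast of 30.0 kcal/mol for the barrier proved 1.6 kcal/mol too high. The balance of the step is a reaction energy of -13.2 kcal/mol, between the isolated, relaxed molecules of both sides. The path began from a single initial conformer.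

The saddle point itself comes next. The charges and the Wiberg bond orders were taken from GFN2-xTB. The phenoxide has given up electron density at the transition state, and the substrate has taken up electron density at the saddle point. The bonds at the reacting centre show a bond order of 0.66 for C9-O6 in the transition state and a bond order of 0.75 for C9-Cl4, beside a bond order of 1.11 for C8-O6.

The geometry of the carbon-chlorine bond begins with the reactant, which has C9-Cl4 of length 1.75 Å at the path's reactant end. The saddle point has C9-Cl4 of length 1.90 Å in the transition state. The guess of 2.15 Å for C9-Cl4 ended up 0.25 Å too long. The carbon-oxygen bond of the product shows C9-O6 of length 1.39 Å at the path's product end. The saddle point has C9-O6 at 1.63 Å at the saddle point. The guess of 1.82 Å for C9-O6 turned out 0.19 Å too long. The potential aims to copy ωB97M-V in def2-TZVPD. A shift fitted to DFT on like steps lowered the energy of the saddle point by three tenths of a kcal/mol.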